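What sits on and next to the reacting atoms can be taken from the drawn reaction, `N#CC[CH:8]=[CH2:10].O=[N+]([O-])c1cccc([C:6](=[O:3])[O:2][OH:5])c1>>N#CC[C@H:8]1[CH2:10][O:5]1.O=[N+]([O-])c1cccc([C:6]([OH:3])=[O:2])c1`. The step drawn here, read from left to right, is an epoxidation of an alkene by a peracid (the Prilezhaev reaction). The alkene `[CH2:10]=[CH:8]CC#N` carries its double bond between C8 and C10. C10 is a methylene end, with two hydrogens and no other substituent. C8 bears one hydrogen and a methylene group, and that methylene group carries the cyano group. The cyano group therefore stands on the carbon next to C8, and neither alkene carbon bears it directly. As drawn, the two alkene carbons differ: C8 is substituted and C10 is not. The peracid `[O:3]=[C:6]([O:2][OH:5])c1cccc([N+](=O)[O-])c1` holds a chain of reacting atoms. C6 is double-bonded to O3 and single-bonded to O2, O2 is bonded to O5, and O5 carries H5. C6 is attached directly to a benzene ring, and that ring bears a nitro group in the meta position relative to C6. Beyond its bond to O2, O5 bears H5 and nothing else.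

Three bonds form in this step: C10-O5, C8-O5 and H5-O3. Two bonds break: O5-H5 and O5-O2. C10-C8 drops to a single bond, C6-O3 drops to a single bond, and O2-C6 rises to a double bond. O5 thus passes from the peracid to the alkene and ends up bonded to both C8 and C10. The epoxide `N#CC[C@H:8]1[CH2:10][O:5]1` holds a three-membered ring of two carbons and one oxygen. On its ring, C8 keeps its hydrogen and the methylene group with the cyano group, while C10 remains a methylene group. H5 passes from O5 to O3, so O3, the carbonyl oxygen of the peracid, becomes the hydroxyl oxygen of the carboxylic acid `[O:2]=[C:6]([OH:3])c1cccc([N+](=O)[O-])c1`. O2, once a peroxide oxygen, becomes the carbonyl oxygen of that acid. The benzene ring, the nitro group and the cyano group appear in none of these bond changes.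

How far a bond has come means the share that it has made of its change in Wiberg bond order between the path's two ends; energies are electronic, at B3LYP-D3(BJ)/def2-SVP, in the gas phase, counted from the complex of the two partners. 19.1 kcal/mol is the barrier, -57.4 kcal/mol the reaction energy. At the saddle point C10-O5 measures 2.08 Å (bond order 0.32), C8-O5 measures 2.02 Å (bond order 0.32), H5-O3 measures 1.59 Å (bond order 0.17), O5-H5 measures 1.02 Å (bond order 0.69) and O5-O2 measures 1.83 Å (bond order 0.52). 29%: so far, on the mean, the several forming and breaking bonds have come at the saddle point; over 120 steps of the class, computed alike, the median is 28%, and the middle eight tenths run from 23% to 32%: this step lies inside that span. These steps split at their median reaction energy, -52.6 kcal/mol: the more downhill half has its saddle points at a median of 27%, the other half at 29%: in this class the bonds have come less far at the saddle points of the more downhill steps; this step is of the more downhill half. Over 87 classes computed alike the classes' saddle points lie at a median of 27% in the most downhill third of the classes, by their median reaction energies (-107.9 kcal/mol to -31.5 kcal/mol), of 39% in the middle third and of 51% in the third at the uphill end (-9.5 kcal/mol to +39.7 kcal/mol); this step's class, at -52.6 kcal/mol, stands in the first third; for related steps textbooks know this direction, the more downhill the earlier the saddle point, as the Hammond postulate. A next step of this step's class has 5 points to allow for around the class's median: eight of ten or more of its steps keep within that; less far the more downhill that next step is.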